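In the reaction `FC(F)(F)[C:2]1=[CH:1][CH2:4][CH2:9]1>>FC(F)(F)[C:2]([CH:1]=[CH2:4])=[CH2:9]`, a trifluoromethyl group sits on C2, and a hydrogen is the one substituent on C1, the other alkene carbon of the ring. The step drawn here, read from left to right, is an electrocyclic ring opening of a cyclobutene. The reactant, `FC(F)(F)[C:2]1=[CH:1][CH2:4][CH2:9]1`, has a ring of four carbons: C2 and C1 are joined by the double bond, C4 and C9 are methylene carbons, C4 is bonded to C1, and C9 is bonded to C2. The trifluoromethyl group is the one substituent on the ring other than hydrogen: C2 holds no hydrogen, C1 holds one, and C4 and C9 hold two each. Its carbon is bonded to C2 and to three fluorine atoms, and none of these bonds changes as drawn. The bond that opens the ring is C4-C9, the ring bond that touches neither alkene carbon. C4-C9 breaks, and no new single bond forms anywhere in the step: the four carbons remain one chain, C4, C1, C2, C9, now open at both ends. C4-C1 rises to a double bond, C2-C9 rises to a double bond, and C1-C2 drops to a single bond. No atom enters or leaves, and reactant and product are isomers. The product, `[CH2:4]=[CH:1][C:2](=[CH2:9])C(F)(F)F`, is an open-chain conjugated diene with two new double bonds: C2 now bears the trifluoromethyl group and the terminal methylene C9, and C1 bears its hydrogen and the terminal methylene C4. Counted from the reactant at its lowest located minimum: electronic energies, gas phase, geometries from B3LYP-D3(BJ)/def2-SVP throughout. Between M06-2X/def2-TZVP and ωB97M-V/def2-TZVP this step's barrier moves by +0.1 kcal/mol: from 37.5 kcal/mol to 37.6 kcal/mol. Of its class 208 steps are computed alike: for them that move has a median of +0.3 kcal/mol, and eight of ten lie between 0.0 kcal/mol and +0.9 kcal/mol: this step lies inside that span. Between M06-2X/def2-TZVP and ωB97M-V/def2-TZVP the class's median move is small, +0.3 kcal/mol: on a next step of this class computed alike it is the allowance that counts: 0.6 kcal/mol around the barrier at M06-2X/def2-TZVP with the median added, as in eight of ten or more of these steps. Held against this step: the sum, 37.8 kcal/mol, lies 0.2 kcal/mol from the barrier at ωB97M-V/def2-TZVP, 37.6 kcal/mol: inside the allowance.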